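In `C[C:2](N)=[O:9]`, C2 carries a methyl group and an amino group and is double-bonded to O9. In `[H]/N=[CH:8]/[CH2:3][NH2:5]`, the methylene carbon C3 stands between the amino nitrogen N5, which bears H5, and C8, the carbon of a carbon-nitrogen double bond. The step in question is `C[C:2](N)=[O:9].[H]/N=[CH:8]/[CH2:3][NH2:5]>>[NH:5]=[CH2:3].[H]/N=[CH:8]/[C:2](C)(N)[OH:9]`. Two bonds form, C8-C2 and H5-O9, and two break, C3-C8 and N5-H5. C3-N5 rises to a double bond and C2-O9 drops to a single bond, and the two products are `[CH2:3]=[NH:5]` and `[H]/N=[CH:8]/[C:2](C)(N)[OH:9]`. At the saddle point, the reacting atoms C2, O9, H5, N5, C3 and C8 form a ring of six atoms.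

The saddle point and the minima on both sides were optimised at B3LYP-D3(BJ)/def2-SVP in gas phase, and each other level named here is a single point on those geometries. How high is the barrier at the level of the optimisation, what is the reaction energy there, and what do the other levels give for each? Unless something else is named, an energy here is an electronic energy at B3LYP-D3(BJ)/def2-SVP in the gas phase, and a barrier is counted from the separated molecules. The calculation gives a 63.3 kcal/mol barrier in electronic energy above the separated molecules at B3LYP-D3(BJ)/def2-SVP in the gas phase. Beside it stands a 26.7 kcal/mol reaction energy in electronic energy between the separate, relaxed molecules of the two sides at B3LYP-D3(BJ)/def2-SVP in the gas phase.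

What does B3LYP/def2-SVP give, with the same basis set and the dispersion term left out? On those geometries the calculation yields a 70.4 kcal/mol barrier in electronic energy above the separated molecules at B3LYP/def2-SVP//B3LYP-D3(BJ)/def2-SVP in the gas phase. Alongside it stands a 28.1 kcal/mol reaction energy in electronic energy between the separate, relaxed molecules of the two sides at B3LYP/def2-SVP//B3LYP-D3(BJ)/def2-SVP in the gas phase. At B3LYP-D3(BJ)/def2-SVP, in electronic energy, the D3(BJ) dispersion term lowers the barrier, counted from the separated molecules, by 7.2 kcal/mol.

What does M06-2X/def2-TZVP give? The result on those geometries is a 70.5 kcal/mol barrier in electronic energy above the separated molecules at M06-2X/def2-TZVP//B3LYP-D3(BJ)/def2-SVP in the gas phase. With it goes a 24.2 kcal/mol reaction energy in electronic energy between the separate, relaxed molecules of the two sides at M06-2X/def2-TZVP//B3LYP-D3(BJ)/def2-SVP in the gas phase. In electronic energy in the gas phase, the change from B3LYP-D3(BJ)/def2-SVP to M06-2X/def2-TZVP//B3LYP-D3(BJ)/def2-SVP raises the barrier, counted from the separated molecules, by 7.3 kcal/mol.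

Which barrier does ωB97M-V/def2-TZVP give? On the same geometries the result is a 73.0 kcal/mol barrier in electronic energy above the separated molecules at ωB97M-V/def2-TZVP//B3LYP-D3(BJ)/def2-SVP in the gas phase. With it goes a 24.3 kcal/mol reaction energy in electronic energy between the separate, relaxed molecules of the two sides at ωB97M-V/def2-TZVP//B3LYP-D3(BJ)/def2-SVP in the gas phase. In electronic energy in the gas phase, the change from B3LYP-D3(BJ)/def2-SVP to ωB97M-V/def2-TZVP//B3LYP-D3(BJ)/def2-SVP raises the barrier, counted from the separated molecules, by 9.7 kcal/mol.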